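Let's begin with what you can see on the page. Here is the starting molecule: `COC(=O)c1ccc([CH2:8]/[CH:6]=[CH:3]\[CH:4]=[CH2:1])cc1`. What sits on C8? An aromatic ring with an ester group at the para position, the hydrogen H8, one further hydrogen, and the chain that goes on through C6. Next to C8 stands C6, doubly bonded to C3. C3 is singly bonded to C4, and C4 is doubly bonded to the methylene end, C1. You are looking at a chain of five carbons, C8, C6, C3, C4 and C1, and across the C6-C3 double bond, C8 and C4 are drawn cis.

What has to happen? H8 moves along that chain from one end to the other: H8-C8 breaks and H8-C1 forms. In the drawings, C8-C6 rises to a double bond and C6-C3 drops to a single bond. C3-C4 rises to a double bond, and C4-C1 drops to a single bond.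

Where is the fork, then? Both ways change these same bonds, and you tell them apart by name. The outward one-five shift to EZ-alkenes runs as `COC(=O)c1ccc([CH2:8]/[CH:6]=[CH:3]\[CH:4]=[CH2:1])cc1>>COC(=O)c1ccc(/[CH:8]=[CH:6]/[CH:3]=[CH:4]\[CH3:1])cc1`, and its product is `C/C=C\C=C\c1ccc(C(=O)OC)cc1`. The inward one-five shift to ZZ-alkenes runs as `COC(=O)c1ccc([CH2:8]/[CH:6]=[CH:3]\[CH:4]=[CH2:1])cc1>>COC(=O)c1ccc(/[CH:8]=[CH:6]\[CH:3]=[CH:4]/[CH3:1])cc1`, and its product is `[CH3:1]/[CH:4]=[CH:3]\[CH:6]=[CH:8]/c1ccc(C(=O)OC)cc1`. Compare the two drawings at C8-C6: the aromatic ring and C3 are trans in the outward product and cis in the inward one. At C3-C4, both products have C6 and C1 cis.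

What would you guess from the drawings alone? The forecaster pictured the aromatic ring on the inward path pointing into the ring of atoms that carries H8 across. The forecaster reasoned that this interior would be cramped, with the aromatic ring facing the inward hydrogen on C1. The forecaster thought that a twist of the ring would weaken the partial bonds to H8. The outward position should cost nothing of this sort. The forecaster judged that the ester group would act about equally on both paths. The forecaster expected that the outward path would have the lower barrier, and that the penalty on the inward path would set the gap.

Now the heights of the two paths. What follows is electronic energy at ωB97M-V/def2-TZVP on geometries from B3LYP-D3(BJ)/def2-SVP in the gas phase, with each barrier counted from the reactant at its lowest located minimum, wherever nothing else is named. The blind forecast that the outward one-five shift to EZ-alkenes path would have the lower barrier holds: the barrier in electronic energy above the reactant at its lowest located minimum at ωB97M-V/def2-TZVP//B3LYP-D3(BJ)/def2-SVP in the gas phase on the outward one-five shift to EZ-alkenes path, 35.4 kcal/mol, is lower than that on the inward one-five shift to ZZ-alkenes path, 37.7 kcal/mol. The blind forecast of 3.0 kcal/mol for the gap by which the outward one-five shift to EZ-alkenes path would lie below the other, both barriers taken in electronic energy above the reactant at its lowest located minimum at ωB97M-V/def2-TZVP//B3LYP-D3(BJ)/def2-SVP in the gas phase, came out 0.7 kcal/mol too large, which counts as a hit.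

How do the two paths stand as rivals? The outward one-five shift to EZ-alkenes path is favoured over the inward one-five shift to ZZ-alkenes path, of the paths computed. Put in one line, the barrier in electronic energy above the reactant at its lowest located minimum at ωB97M-V/def2-TZVP//B3LYP-D3(BJ)/def2-SVP in the gas phase of the inward one-five shift to ZZ-alkenes path lies 2.3 kcal/mol above that of the outward one-five shift to EZ-alkenes path.

What do the two saddle points look like? You need the terms for that: charges are IAO charges and bond orders are Wiberg bond orders in the IAO basis, at B3LYP-D3(BJ)/def2-SVP. Where along each path does the saddle point stand? The transition state is central in both paths. Take the moving hydrogen on the inward path: H8-C1 at the transition state of the inward one-five shift to ZZ-alkenes path, 1.44 Å, and H8-C8, 1.45 Å, are about the same. In the same structure, at the transition state of the inward one-five shift to ZZ-alkenes path, H8-C8 and H8-C1 are about equally far along. Turn to the outward path, and H8-C8 and H8-C1 are about equally far along at the transition state of the outward one-five shift to EZ-alkenes path.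

And when you lay one saddle point over the other? The two paths are about the same in the H8-C1 distance, the H8-C8 distance, the charge on H8, the charge on C8 and the charge on C1, all at the transition state.

Where do the two paths end? Go back to the two products you compared at C8-C6. The reaction energy in electronic energy between the reactant and the product, each at its lowest located minimum at ωB97M-V/def2-TZVP//B3LYP-D3(BJ)/def2-SVP in the gas phase on the inward one-five shift to ZZ-alkenes path, -2.3 kcal/mol, is higher than that on the outward one-five shift to EZ-alkenes path, -4.7 kcal/mol.

One question remains: what do you see at the level that supplied the geometries? There, the barrier in electronic energy above the reactant at its lowest located minimum at B3LYP-D3(BJ)/def2-SVP in the gas phase on the inward one-five shift to ZZ-alkenes path, 33.1 kcal/mol, is higher than that on the outward one-five shift to EZ-alkenes path, 30.9 kcal/mol.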